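Let us start with the two molecules on the board. In `[CH2:2]=[C:6]=O` the methylene end C2 carries two hydrogens, and its neighbour C6 carries the carbonyl oxygen. In `CC(F)=[C:9]=[O:5]` the central carbon C9 is bonded to the oxygen O5, and the carbon next to C9 carries a methyl group and a fluorine atom. We write the labelled reaction out in full: `O=[C:6]=[CH2:2].CC(F)=[C:9]=[O:5]>>C/C(F)=[C:9]1/[CH2:2][C:6](=O)[O:5]1`.

Reading across, we count two new bonds: C2-C9 forms and C6-O5 forms. C2-C6 drops to a single bond, and C9-O5 drops to a single bond. The product as drawn holds a four-membered ring of C9, C2, C6 and O5. Outside that ring, C9 keeps its double bond to the carbon with the methyl group and the fluorine atom, and C6 keeps its carbonyl oxygen.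

The step drawn here, read from left to right, is a [2+2] cycloaddition of two ketenes to a 4-alkylidene beta-lactone (the diketene type).

The saddle point and the minima on both sides are optimised at B3LYP-D3(BJ)/def2-SVP, and each further level is a single point on those geometries. How high is the barrier at the geometry's own level? And what height does each of the other levels give for this saddle point?

Energies are given in electronic energy at B3LYP-D3(BJ)/def2-SVP in the gas phase, unless something else is named, and a barrier is counted from the separated molecules. For the step from the two ketenes to the ring, the calculation gives a 7.2 kcal/mol barrier in electronic energy above the separated molecules at B3LYP-D3(BJ)/def2-SVP in the gas phase. We go on one functional after another, beginning with the basis set we already have. The next single point brings a 3.6 kcal/mol barrier in electronic energy above the separated molecules at PBE0-D3(BJ)/def2-SVP//B3LYP-D3(BJ)/def2-SVP in the gas phase. Now we change the basis set as well. That brings us to a 9.7 kcal/mol barrier in electronic energy above the separated molecules at M06-2X/6-311+G(d,p)//B3LYP-D3(BJ)/def2-SVP in the gas phase. One more functional and one more basis set remain. The last single point comes to a 10.3 kcal/mol barrier in electronic energy above the separated molecules at ωB97M-V/def2-TZVP//B3LYP-D3(BJ)/def2-SVP in the gas phase.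

Now the other end of the step: what separates the ring product from the two ketenes? We write down a reaction energy of -41.0 kcal/mol in electronic energy between the separate, relaxed molecules of the two sides at B3LYP-D3(BJ)/def2-SVP in the gas phase. Beside it stands a reaction energy of -49.3 kcal/mol in electronic energy between the separate, relaxed molecules of the two sides at PBE0-D3(BJ)/def2-SVP//B3LYP-D3(BJ)/def2-SVP in the gas phase. Then comes a reaction energy of -39.7 kcal/mol in electronic energy between the separate, relaxed molecules of the two sides at M06-2X/6-311+G(d,p)//B3LYP-D3(BJ)/def2-SVP in the gas phase. The last entry is a reaction energy of -40.8 kcal/mol in electronic energy between the separate, relaxed molecules of the two sides at ωB97M-V/def2-TZVP//B3LYP-D3(BJ)/def2-SVP in the gas phase.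

How far does each barrier stand from the one at the geometry's own level? We go through the levels in the order we have used so far. Going from B3LYP-D3(BJ)/def2-SVP to PBE0-D3(BJ)/def2-SVP//B3LYP-D3(BJ)/def2-SVP, in electronic energy in the gas phase, lowers the barrier, counted from the separated molecules, by 3.6 kcal/mol. Next, going from B3LYP-D3(BJ)/def2-SVP to M06-2X/6-311+G(d,p)//B3LYP-D3(BJ)/def2-SVP, in electronic energy in the gas phase, raises the barrier, counted from the separated molecules, by 2.5 kcal/mol. And for the last of them, going from B3LYP-D3(BJ)/def2-SVP to ωB97M-V/def2-TZVP//B3LYP-D3(BJ)/def2-SVP, in electronic energy in the gas phase, raises the barrier, counted from the separated molecules, by 3.1 kcal/mol.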